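`C[C:6]#[N+:7][CH2-:5].CO[C:9]#[C:4]C>>CO[C:9]1=[C:4](C)[C:6](C)=[N:7][CH2:5]1`

`C[C:6]#[N+:7][CH2-:5].CC[C:9]#[C:4]C>>CC[C:9]1=[C:4](C)[C:6](C)=[N:7][CH2:5]1`

As drawn, from left to right, either reaction is a 1,3-dipolar cycloaddition of a nitrile ylide to an alkyne.

A single group separates the methoxy member from the ethyl member: C9 of the alkyne carries a methoxy group, bound through its oxygen, in the one and an ethyl group, bound through its methylene carbon, in the other. That group stands directly on a reacting atom: C9 is one end of a new bond. All else is common to both reactions. The nitrile ylide is the same molecule in each: its methylene end C5, formally negative, is bound to N7, formally positive, and the nitrile carbon C6 carries a methyl group. In each alkyne, C9 is triply bound to C4, which carries a methyl group. Two bonds form, C6-C4 and C5-C9, and none breaks; C4-C9 and C6-N7 are double bonds in the product. Each product holds a five-membered ring of four carbons and one nitrogen, with the varied group on a ring carbon.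

Either member's barrier starts from the separated molecules; the barriers are given in electronic energy, in the gas phase; no structure is optimised anew for either level: the geometries are those of B3LYP-D3(BJ)/def2-SVP; which barrier is the lower is said only for gaps over 1.0 kcal/mol.

For the methoxy member the barrier at B3LYP-D3(BJ)/def2-SVP is 7.9 kcal/mol, for the ethyl member it is 9.0 kcal/mol; between the two lies a gap of 1.1 kcal/mol, the methoxy member being the lower.

At B3LYP-D3(BJ)/def2-TZVP, the methoxy member has a barrier of 9.4 kcal/mol and the ethyl member one of 10.7 kcal/mol; between the two lies a gap of 1.3 kcal/mol, the methoxy member being the lower.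

Going from B3LYP-D3(BJ)/def2-SVP to B3LYP-D3(BJ)/def2-TZVP, the barrier of the methoxy member moves by +1.5 kcal/mol, that of the ethyl member by +1.7 kcal/mol: the gap (the ethyl member's barrier less the methoxy member's) goes from +1.1 kcal/mol to +1.3 kcal/mol and so moves by 0.2 kcal/mol.

Across 242 counted pairs of 245 reactions in this class, barriers move by 1.6 kcal/mol in the median, gaps by 0.2 kcal/mol, each taken without its sign; in eight of ten pairs the gap moves by 0.6 kcal/mol at most; of the 167 pairs whose gap is called at B3LYP-D3(BJ)/def2-SVP, the order at B3LYP-D3(BJ)/def2-TZVP is the same in 149, the reverse in none and too close to call in 18; the class's count takes in this pair too.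

If a further pair of this class is in question, what the gap is at B3LYP-D3(BJ)/def2-SVP serves as the estimate at B3LYP-D3(BJ)/def2-TZVP, and eight of ten stay within 0.6 kcal/mol of that; the barriers themselves move at least twice as far: 1.6 kcal/mol in the median against 0.2 kcal/mol; these numbers leave aside how near either level comes to the truth.

Worked on this pair: a move of 0.2 kcal/mol, within the allowance of 0.6 kcal/mol; the methoxy member has the lower barrier at B3LYP-D3(BJ)/def2-SVP and at B3LYP-D3(BJ)/def2-TZVP alike: the order holds.

How often such an estimate holds was counted on some computed cases of the class; for further cases it may hold less often.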